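`O=[C:2]1[O:3][CH2:6][CH:8]=[CH:7][C@H:5]1C(F)(F)F`

What happens to the barrier for losing carbon dioxide when I swap the group on C5 of this ring?

Start with the drawing, taking the trifluoromethyl member as the example: `O=[C:2]1[O:3][CH2:6][CH:8]=[CH:7][C@H:5]1C(F)(F)F`. C5 carries the group that varies, and it has two ring neighbours: the carbonyl carbon C2 and the alkene carbon C7. At the opposite part of the ring stands C6, a methylene carbon bound to the ring oxygen O3 and to C8, the other alkene carbon. Counting round gives a six-membered ring, and every member shares it.

For this member the whole step is `O=[C:2]1[O:3][CH2:6][CH:8]=[CH:7][C@H:5]1C(F)(F)F>>O=[C:2]=[O:3].FC(F)(F)/[CH:5]=[CH:7]/[CH:8]=[CH2:6]`. Two bonds break, C5-C2 and C6-O3, and carbon dioxide leaves. C5-C7 rises to a double bond, C8-C6 rises to a double bond, C7-C8 drops to a single bond and O3-C2 rises to a double bond. What remains is a diene with the varied group still on C5.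

As drawn, the nine members fall into three sets. The cyclopropyl, cyclopentyl and tert-butyl members have a saturated hydrocarbon group on C5; `CC(C)(C)[C@H:5]1[CH:7]=[CH:8][CH2:6][O:3][C:2]1=O` is one of them. In the trifluoromethyl and acetoxymethyl members the attached carbon is saturated as well, and it bears three fluorines in the first and an oxygen in the second. The 2-furyl, oxazol-2-yl, 2-pyridyl and 4-pyridyl members put an unsaturated ring on C5; `O=C1OCC=C[C@@H]1c1ncco1` is one of them. The attached ring carbon has an oxygen beside it in the 2-furyl member, an oxygen and a nitrogen beside it in the oxazol-2-yl member, and a nitrogen beside it in the 2-pyridyl member. In the 4-pyridyl member the nitrogen stands opposite that carbon.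

How high is the climb in each set? Barriers are counted from the reactant at its lowest located minimum; unless something else is named they are given in electronic energy, in the gas phase, at ωB97M-V/def2-TZVP//B3LYP-D3(BJ)/def2-SVP. The lowest barrier in electronic energy above the reactant at its lowest located minimum at ωB97M-V/def2-TZVP//B3LYP-D3(BJ)/def2-SVP in the gas phase in the series is 41.4 kcal/mol, for the oxazol-2-yl member. The highest barriers in electronic energy above the reactant at its lowest located minimum at ωB97M-V/def2-TZVP//B3LYP-D3(BJ)/def2-SVP in the gas phase in the series are about the same: 46.0 kcal/mol for the trifluoromethyl member and 46.0 kcal/mol for the tert-butyl member. Among the rings, the barrier in electronic energy above the reactant at its lowest located minimum at ωB97M-V/def2-TZVP//B3LYP-D3(BJ)/def2-SVP in the gas phase for the 2-furyl member, 42.9 kcal/mol, and that for the 4-pyridyl member, 43.4 kcal/mol, are about the same. The calculation assigns a barrier of 42.8 kcal/mol in electronic energy above the reactant at its lowest located minimum at ωB97M-V/def2-TZVP//B3LYP-D3(BJ)/def2-SVP in the gas phase for the 2-pyridyl member. Among the saturated hydrocarbon groups, the barrier in electronic energy above the reactant at its lowest located minimum at ωB97M-V/def2-TZVP//B3LYP-D3(BJ)/def2-SVP in the gas phase for the cyclopropyl member, 44.3 kcal/mol, and that for the cyclopentyl member, 44.2 kcal/mol, are about the same. The remaining group comes with a barrier of 43.6 kcal/mol in electronic energy above the reactant at its lowest located minimum at ωB97M-V/def2-TZVP//B3LYP-D3(BJ)/def2-SVP in the gas phase for the acetoxymethyl member.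

What does the saddle point look like while the two bonds break? By bond order is meant the Wiberg bond order in the IAO basis, by charge the IAO charge, at B3LYP-D3(BJ)/def2-SVP. The transition state is central in all nine members. On average the two breaking bonds stand at 53% of their change in bond order at the transition state of the oxazol-2-yl member, and at the transition state of the oxazol-2-yl member, C6-O3 is further along than C5-C2. In the calculation, at the transition state of the trifluoromethyl member, C5-C2 is less advanced than C6-O3.

Now the reaction energies, set by set. The saturated hydrocarbon groups give a reaction energy for the cyclopropyl member of -1.9 kcal/mol in electronic energy between the separate, relaxed molecules of the two sides at ωB97M-V/def2-TZVP//B3LYP-D3(BJ)/def2-SVP in the gas phase, a reaction energy for the cyclopentyl member of -0.5 kcal/mol in electronic energy between the separate, relaxed molecules of the two sides at ωB97M-V/def2-TZVP//B3LYP-D3(BJ)/def2-SVP in the gas phase and a reaction energy for the tert-butyl member of -0.1 kcal/mol in electronic energy between the separate, relaxed molecules of the two sides at ωB97M-V/def2-TZVP//B3LYP-D3(BJ)/def2-SVP in the gas phase. The second set gives a reaction energy for the trifluoromethyl member of -1.6 kcal/mol in electronic energy between the separate, relaxed molecules of the two sides at ωB97M-V/def2-TZVP//B3LYP-D3(BJ)/def2-SVP in the gas phase and a reaction energy for the acetoxymethyl member of 0.9 kcal/mol in electronic energy between the separate, relaxed molecules of the two sides at ωB97M-V/def2-TZVP//B3LYP-D3(BJ)/def2-SVP in the gas phase. Two of the rings give a reaction energy for the oxazol-2-yl member of -5.3 kcal/mol in electronic energy between the separate, relaxed molecules of the two sides at ωB97M-V/def2-TZVP//B3LYP-D3(BJ)/def2-SVP in the gas phase and a reaction energy for the 2-furyl member of -5.5 kcal/mol in electronic energy between the separate, relaxed molecules of the two sides at ωB97M-V/def2-TZVP//B3LYP-D3(BJ)/def2-SVP in the gas phase. The pyridyl rings give a reaction energy for the 2-pyridyl member of -2.9 kcal/mol in electronic energy between the separate, relaxed molecules of the two sides at ωB97M-V/def2-TZVP//B3LYP-D3(BJ)/def2-SVP in the gas phase and a reaction energy for the 4-pyridyl member of -3.5 kcal/mol in electronic energy between the separate, relaxed molecules of the two sides at ωB97M-V/def2-TZVP//B3LYP-D3(BJ)/def2-SVP in the gas phase. Does the reaction energy go along with the barrier here? Among the nine members, in seventeen of the nineteen pairs that differ in both, the lower barrier in electronic energy above the reactant at its lowest located minimum at ωB97M-V/def2-TZVP//B3LYP-D3(BJ)/def2-SVP in the gas phase goes with the lower reaction energy between the separate, relaxed molecules of the two sides, in the other two with the higher; in five further pairs the barrier differs though the reaction energy does not.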